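`C[Si](C)(C)[N:9]=[N+:4]=[N-:6].N#C[C:8]#[C:7]C#N>>C[Si](C)(C)[n:9]1[n:4][n:6][c:7](C#N)[c:8]1C#N`

`Clc1ccc([N:9]=[N+:4]=[N-:6])cc1.N#C[C:8]#[C:7]C#N>>N#C[c:8]1[n:9](-c2ccc(Cl)cc2)[n:4][n:6][c:7]1C#N`

Read from left to right, both reactions drawn here are of one class: each is a 1,3-dipolar cycloaddition of an azide to an alkyne.

The single change between the two structures is the group on N9: the trimethylsilyl member has a silicon atom with three methyl groups there, and the 4-chlorophenyl member has a benzene ring bonded through one ring carbon, with a chlorine atom on the ring carbon opposite. The rest of the two drawings is identical. Each azide is a chain of three nitrogen atoms, N9, N4 and N6, drawn with a positive formal charge on the central N4 and a negative formal charge on the terminal N6. The partner in both reactions is the same alkyne, whose carbon atoms C8 and C7 are joined by a triple bond and each bear a cyano group. Two bonds form in each reaction: N9-C8 joins one end of the azide to one alkyne carbon, and N6-C7 joins the opposite end to the second alkyne carbon. No bond breaks as drawn: the three nitrogen atoms stay linked in their chain, and C8 stays bonded to C7. The changed group stands directly on a reacting atom: N9, one end of the new bond N9-C8. Each product is a triazole, a five-membered ring of three nitrogen atoms and two carbon atoms. The ring carbons C7 and C8 keep their cyano groups, and the ring atom N9 bears the trimethylsilyl group in one product and the 4-chlorophenyl group in the other.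

Gaps of 1.0 kcal/mol or less are left uncalled; one set of geometries, from B3LYP-D3(BJ)/def2-SVP, serves both levels; every barrier below is an electronic energy in the gas phase; the two barriers have the same kind of zero: the separated molecules. At B3LYP/def2-SVP one finds a barrier of 18.8 kcal/mol for the trimethylsilyl member and of 19.8 kcal/mol for the 4-chlorophenyl member: the two lie 1.0 kcal/mol apart, too close to call. The barriers at B3LYP-D3(BJ)/def2-SVP are 11.0 kcal/mol for the trimethylsilyl member and 12.7 kcal/mol for the 4-chlorophenyl member; the trimethylsilyl member's is the lower by 1.7 kcal/mol. Going from B3LYP/def2-SVP to B3LYP-D3(BJ)/def2-SVP, the barrier of the trimethylsilyl member moves by -7.8 kcal/mol, that of the 4-chlorophenyl member by -7.1 kcal/mol; the gap between the two, counted as the 4-chlorophenyl member's barrier less the trimethylsilyl member's, changes from +1.0 kcal/mol to +1.7 kcal/mol, by 0.7 kcal/mol. With 510 pairs of 385 reactions of this class counted, barriers move by 6.4 kcal/mol in the median, gaps by 0.6 kcal/mol, each taken without its sign; in eight of ten pairs the gap moves by 1.4 kcal/mol at most; among the 263 pairs with a called gap at B3LYP/def2-SVP the order is the same at B3LYP-D3(BJ)/def2-SVP for 197, the other way round for 7 and too close to call for 59; the count takes in this pair too. Turning to a further pair of the class, the gap at B3LYP/def2-SVP carries over to B3LYP-D3(BJ)/def2-SVP as it is, within 1.4 kcal/mol in eight cases of ten; the barriers themselves move at least twice as far: 6.4 kcal/mol in the median against 0.6 kcal/mol; these numbers are on the change of level alone, not on how true either level is. For this pair the gap's move is 0.7 kcal/mol: within the 1.4 kcal/mol that covers eight cases of ten; at B3LYP/def2-SVP the two are too close to call; at B3LYP-D3(BJ)/def2-SVP the trimethylsilyl member has the lower barrier.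

How often such an estimate holds was counted on some computed cases of the class; for further cases it may hold less often.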